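`C[C:8]#[C:9]C.C1CC([S:7][OH:4])C1`

Three bonds are at issue, C8-H4, C9-S7 and O4-H4, and their non-hydrogen atoms carry these labels in the reaction as drawn: `C[C:8]#[C:9]C.C1CC([S:7][OH:4])C1>>C/[CH:8]=[C:9](\C)[S@:7](C1CCC1)=[O:4]`. The step drawn here, read from left to right, is a syn addition of a sulfenic acid to an alkyne over five centres, giving the vinyl sulfoxide.

The left side holds two molecules. One is the alkyne `C[C:8]#[C:9]C`, whose triple bond joins C8 and C9, with a methyl group on each of these carbons. The other is cyclobutanesulfenic acid, `[OH:4][S:7]C1CCC1`, in which S7 carries a four-membered carbon ring and a single bond to O4, and O4 carries H4. The right side holds one molecule, `C/[CH:8]=[C:9](\C)[S@@:7](=[O:4])C1CCC1`, and every atom of the two reactants appears in it. The five centres named in the class are C8, C9, S7, O4 and H4. C8-H4 and C9-S7 are the new bonds, one at each end of C8-C9, which is drawn as a double bond in the product. O4-H4 is lost, and O4 is left with no hydrogen, doubly bonded to S7. As drawn, H4 and S7 are cis across the double bond, and the two methyl groups are cis to each other. S7 is a stereocentre in the product, and the drawing specifies one configuration there.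

The class is one in which two molecules become one; a single level serves throughout, B3LYP-D3(BJ)/def2-SVP in the gas phase, for geometries and harmonic frequencies too; each reaction energy is the difference between the separate, relaxed molecules of the two sides: what the product side has, less what the reactant side has. This step has an electronic reaction energy of -24.3 kcal/mol; with zero-point energy it stands at -21.4 kcal/mol: a correction of +2.9 kcal/mol. Every vibration keeps some energy even at absolute zero, its zero-point energy; two molecules end as one, so free motion has turned into further vibrations, and the product side holds more zero-point energy. Over 22,029 computed steps of every class in which two molecules become one (up to 28 non-hydrogen atoms), the middle one of the corrections is +4.5 kcal/mol; four in five stay between +3.4 kcal/mol and +5.6 kcal/mol; so a step of no known class is estimated by its electronic reaction energy plus 4.5 kcal/mol, with 1.1 kcal/mol as the margin. That margin comes from the classes counted, most of them cycloadditions, and holds less often outside them. Counting this class alone, 289 steps give a median correction of +2.9 kcal/mol, four in five between +2.7 kcal/mol and +3.1 kcal/mol; this step lies inside that range. With the class known, add 2.9 kcal/mol to a further step's electronic reaction energy to get the one with zero-point energy, with a margin of 0.2 kcal/mol, that range's farthest reach from its median; a margin here is on the correction alone, not on the reaction energy's own accuracy. This step by the coarser rule: -19.8 kcal/mol, against -21.4 kcal/mol from the calculation, a gap of 1.6 kcal/mol, outside that rule's margin of 1.1 kcal/mol. With the class's median, -24.3 kcal/mol plus 2.9 kcal/mol, the estimate for this step, -21.4 kcal/mol, meets the computed value to the tenth; here the class's rule comes nearer.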